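What can be read off the drawings before any energy is known? In `CS[c:7]1o[cH:8][cH:1][cH:9]1` a five-membered ring with one oxygen carries a methylthio group on C7, while C8, on the other side of the oxygen, carries only hydrogen. In `CO/[CH:6]=[CH:2]/C#N` the double bond C6-C2 has a methoxy group on C6 and a cyano group on C2, on opposite sides of the double bond. The product `CO[C@@H:6]1[C@:7]2(SC)O[C@@H:8]([CH:1]=[CH:9]2)[C@H:2]1C#N` tells which bonds must change. C7-C6 forms and C8-C2 forms. C7-C9 drops to a single bond, C1-C8 drops to a single bond, C6-C2 drops to a single bond, and C9-C1 rises to a double bond. The reacting atoms make a ring of six at the transition state, and the path is the endo one.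

How high would one put the climb from the drawings alone? The forecaster reasoned that the methylthio group should make the ring a better donor and that the cyano group should make the alkene an acceptor. It reasoned that the methoxy group would push electrons back into the alkene and would blunt that pull. The forecaster thought the ring would be a reluctant partner, since stabilisation of its cyclic electron system would be given up on the way. For the reaction energy the forecaster argued that the same sacrifice should leave the bicyclic product with little to spare.

A number needs its convention stated: energies are given in electronic energy at ωB97M-V/def2-TZVP//B3LYP-D3(BJ)/def2-SVP in the gas phase, unless something else is named, and a barrier is counted from the separated molecules. With that fixed, the saddle point stands at a barrier of 27.8 kcal/mol in electronic energy above the separated molecules at ωB97M-V/def2-TZVP//B3LYP-D3(BJ)/def2-SVP in the gas phase. On the height of the climb, the blind forecast of 19.0 kcal/mol for the barrier in electronic energy above the separated molecules at ωB97M-V/def2-TZVP//B3LYP-D3(BJ)/def2-SVP in the gas phase was 8.8 kcal/mol too low. What lies on the far side? The calculation finds a reaction energy in electronic energy between the separate, relaxed molecules of the two sides at ωB97M-V/def2-TZVP//B3LYP-D3(BJ)/def2-SVP in the gas phase that comes to -8.0 kcal/mol. The blind forecast of -12.0 kcal/mol for the reaction energy in electronic energy between the separate, relaxed molecules of the two sides at ωB97M-V/def2-TZVP//B3LYP-D3(BJ)/def2-SVP in the gas phase was 4.0 kcal/mol too low.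

From where else can the count begin? The two partners form a complex, and from there the same saddle point gives a barrier of 34.6 kcal/mol in electronic energy above the complex of the two partners at ωB97M-V/def2-TZVP//B3LYP-D3(BJ)/def2-SVP in the gas phase.

What do other levels make of the same geometries? Side by side, on the geometries optimised at B3LYP-D3(BJ)/def2-SVP, the saddle point's and those of the minima on both sides, the barrier in electronic energy above the separated molecules in the gas phase comes to 24.2 kcal/mol at B3LYP-D3(BJ)/def2-SVP, 23.2 kcal/mol at B3LYP-D3(BJ)/6-31G(d), 28.9 kcal/mol at M06-2X/def2-TZVP, 27.9 kcal/mol at ωB97X-D/6-311+G(d,p) and 27.8 kcal/mol at ωB97M-V/def2-TZVP. Against the geometry's own level, set against B3LYP-D3(BJ)/def2-SVP, M06-2X/def2-TZVP//B3LYP-D3(BJ)/def2-SVP raises the barrier, counted from the separated molecules, by 4.8 kcal/mol, both in electronic energy in the gas phase. Likewise, set against B3LYP-D3(BJ)/def2-SVP, ωB97X-D/6-311+G(d,p)//B3LYP-D3(BJ)/def2-SVP raises the barrier, counted from the separated molecules, by 3.8 kcal/mol, both in electronic energy in the gas phase. For the other double-zeta basis, set against B3LYP-D3(BJ)/def2-SVP, B3LYP-D3(BJ)/6-31G(d)//B3LYP-D3(BJ)/def2-SVP moves the barrier, counted from the separated molecules, by 1.0 kcal/mol, which counts as about the same, both in electronic energy in the gas phase.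

What does a surrounding medium do? In the one case, going from the gas phase to the SMD (solvation model based on density) continuum model of toluene at B3LYP-D3(BJ)/def2-SVP, in electronic energy, raises the barrier, counted from the separated molecules, by 1.5 kcal/mol. In the other, going from the gas phase to the SMD (solvation model based on density) continuum model of acetonitrile at B3LYP-D3(BJ)/def2-SVP, in electronic energy, raises the barrier, counted from the separated molecules, by 2.0 kcal/mol.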